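At the reactant end of the path stand two partners, an azide and an alkyne, and the reaction as drawn is `Fc1ccc([N:8]=[N+:7]=[N-:4])cc1.CCO[C:2]#[CH:1]>>CCO[c:2]1[n:4][n:7][n:8](-c2ccc(F)cc2)[cH:1]1`. As drawn, from left to right, this step is a 1,3-dipolar cycloaddition of an azide to an alkyne.

Read the azide from the benzene ring outward. The ring carries a fluorine at one carbon and, opposite it, a chain of three nitrogens. N8 is the nitrogen bonded to the ring, N7 is the central one with the formal positive charge, and N4 is the terminal one with the formal negative charge. In the alkyne, a triple bond joins C1 and C2. C2 carries the ethoxy group through its oxygen, and C1 carries a hydrogen.

Two bonds form as drawn: N8-C1 and N4-C2. Each links one end of the nitrogen chain with one alkyne carbon, the ring-bearing N8 going to the hydrogen-bearing C1 and the terminal N4 going to the oxygen-bearing C2. No bond is drawn as breaking, and the product holds every atom of the two partners. The product as drawn contains a new five-membered ring. In it, N7 stands between N4 and N8, and C1 keeps its hydrogen.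

Two conventions hold for all that comes: the level is B3LYP-D3(BJ)/def2-SVP in the gas phase, the energies are given in electronic energy and a barrier is counted from the complex of the two partners, unless something else is named. The bond orders are of Wiberg's kind, in the IAO basis. The atoms to look at are N8 and C1, then N4 and C2. At 2% of the stretch of the path in which the bonds change, the electronic energy at B3LYP-D3(BJ)/def2-SVP in the gas phase is 15.2 kcal/mol above the complex of the two partners, with N8-C1 at 2.45 Å (bond order 0.07), N4-C2 at 2.60 Å (0.07).

Where does the transition state lie? The transition state is reached at 28% of the stretch of the path in which the bonds change.

How high is that saddle point? The climb comes out as a barrier of 21.0 kcal/mol above the complex of the two partners, in electronic energy at B3LYP-D3(BJ)/def2-SVP in the gas phase. Beside it stands a barrier of 26.4 kcal/mol above the complex of the two partners, in electronic energy at ωB97M-V/def2-TZVP//B3LYP-D3(BJ)/def2-SVP in the gas phase.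

How far have the two forming bonds come at the transition state? At the transition state the two forming bonds stand, on average, at 21% of their change in bond order; under 40% counts as early and over 60% as late, so it is early; the per cent of the stretch measures something else, the place on the way.

Do N8-C1 and N4-C2 change one after the other, or together? Along the path N8-C1 and N4-C2 change together.

Where does each of them pass the middle of its change? N8-C1 reaches half of its change at 52% of the stretch of the path in which the bonds change, and N4-C2 reaches half of its change at 54% of that stretch.

Does one of the two stand further on at the transition state? N8-C1 and N4-C2 are about equally far along at the transition state. The path runs in one stage.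

N8-C1 and N4-C2 are again the bonds to look at toward the close of the stretch. At 97% of the stretch of the path in which the bonds change, the electronic energy at B3LYP-D3(BJ)/def2-SVP in the gas phase is 55.9 kcal/mol below the complex of the two partners, with N8-C1 at 1.48 Å (bond order 1.13), N4-C2 at 1.42 Å (1.21). The path goes on beyond the point at 97% of that stretch: the energy there is still 17.4 kcal/mol above the minimum at the product end of the path. The step as a whole has a reaction energy that comes to -73.3 kcal/mol between the minima at the two ends of the path, in electronic energy at B3LYP-D3(BJ)/def2-SVP in the gas phase.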